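`C/[N:3]=[N+:5](\C)[N-:7]C(=O)C(F)(F)F.C[C:9]#[CH:1]>>C[N:3]1[N:5](C)[N:7](C(=O)C(F)(F)F)[CH:1]=[C:9]1C`

`CC[N-:7]/[N+:5](C)=[N:3]/C.C[C:9]#[CH:1]>>CC[N:7]1[N:5](C)[N:3](C)[C:9](C)=[CH:1]1`

The two reactions drawn here belong to one class: read from left to right, each is a 1,3-dipolar cycloaddition of an azimine to an alkyne.

A single group separates the two structures: N7 of the azimine carries a trifluoroacetyl group in the trifluoroacetyl member and an ethyl group in the ethyl member, bound through its carbonyl carbon in the one and its methylene carbon in the other. The rest of the drawing is common to both. The azimine is an open chain of three nitrogen atoms, N3, N5 and N7. N3 bears a methyl group and is double-bonded to N5, which bears a methyl group of its own and the positive formal charge; N7 bears the negative formal charge. The alkyne is propyne, with a hydrogen on C1 and a methyl group on C9. In both reactions two bonds form, N3-C9 and N7-C1, and as drawn no bond breaks. N3-N5 drops to a single bond, and the triple bond C9-C1 becomes a double bond. The changed group thus stands directly on a reacting atom, one that gains a bond. Each product is a neutral five-membered ring of N3, N5, N7, C1 and C9, with three adjacent nitrogen atoms. Methyl groups remain on N3, N5 and C9, C1 keeps its hydrogen, and N7 keeps its group.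

The numbers compared are barriers at B3LYP-D3(BJ)/def2-SVP in the gas phase; both kinds of energy are asked on one set of geometries, optimised at B3LYP-D3(BJ)/def2-SVP, with the harmonic frequencies from there; for either member a barrier is the height above the separated molecules; gaps of 1.0 kcal/mol or less are left uncalled; a free energy here means 298.15 K and an ideal gas at 1 atm for every molecule; at the saddle point the two molecules move as one: of two molecules' translation and rotation only one molecule's is left, and the free energy counts that loss where the electronic energy does not.

In electronic energy, the trifluoroacetyl member has a barrier of 8.3 kcal/mol and the ethyl member one of 23.5 kcal/mol; the trifluoroacetyl member's is the lower by 15.2 kcal/mol.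

In free energy one finds a barrier of 23.1 kcal/mol for the trifluoroacetyl member and of 36.4 kcal/mol for the ethyl member; the gap is 13.3 kcal/mol, and the lower barrier is the trifluoroacetyl member's.

From electronic energy to free energy the trifluoroacetyl member's barrier moves by +14.8 kcal/mol and the ethyl member's by +12.9 kcal/mol: the gap (the ethyl member's barrier less the trifluoroacetyl member's) goes from +15.2 kcal/mol to +13.3 kcal/mol and so moves by 1.9 kcal/mol.

Among 532 counted pairs that 359 reactions of the class form, by size, the median move is 13.1 kcal/mol for a barrier and 0.5 kcal/mol for a gap, and eight gaps of ten move by 1.0 kcal/mol or less; among the 355 pairs with a called gap in electronic energy the order is the same in free energy for 315, the other way round for 1 and too close to call for 39; the count holds this pair too.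

With a further pair of the class in view, the gap in free energy is usually found within 1.0 kcal/mol of the gap in electronic energy; the barriers themselves move at least twice as far: 13.1 kcal/mol in the median against 0.5 kcal/mol; what is counted is how the change of the kind of energy carries through a pair, not the error of the harmonic treatment.

Here the gap moves by 1.9 kcal/mol and so lies beyond the 1.0 kcal/mol that eight of ten keep; the trifluoroacetyl member has the lower barrier in electronic energy and in free energy alike: the order holds.

How often such an estimate holds was counted on some computed cases of the class; for further cases it may hold less often.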